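`C1CC1[N+:2](=[CH2:5])[O-:6].C1COC([C:4]#[N:8])O1`

A cyclopropyl group sits on N2 of the nitrone `C1CC1[N+:2](=[CH2:5])[O-:6]`, joined to that nitrogen through one of its three ring carbons. The other two substituents of N2 are the methylene end C5, bound by a double bond and bearing two hydrogens, and the oxygen O6. N2 carries a positive formal charge and O6 a negative one. In the nitrile `C1COC([C:4]#[N:8])O1` the cyano carbon C4 is bound by a triple bond to N8, and N8 carries no other substituent. On its other side C4 is attached to the acetal carbon of a five-membered ring that holds two oxygen atoms and two methylene groups; this acetal carbon bears one hydrogen. The reaction as drawn is `C1CC1[N+:2](=[CH2:5])[O-:6].C1COC([C:4]#[N:8])O1>>C1COC([C:4]2=[N:8][CH2:5][N:2](C3CC3)[O:6]2)O1`. As drawn, from left to right, this step is a 1,3-dipolar cycloaddition of a nitrone to a nitrile. The nitrone offers C5 and O6, the two ends of the three-atom unit C5, N2, O6, and the nitrile offers N8 and C4. Two bonds form. C5-N8 joins the methylene carbon to the nitrile nitrogen, and O6-C4 joins the oxygen to the nitrile carbon. C5-N2 drops to a single bond. N8-C4 drops from a triple to a double bond. As drawn, no bond inside the cyclopropyl group or the acetal ring changes. The product holds a new five-membered ring of O6, N2, C5, N8 and C4, and neither formal charge remains. In it N2 bears the cyclopropyl group and C4 the acetal ring. Geometries from B3LYP-D3(BJ)/def2-SVP; on them electronic energies in the gas phase, barriers from the separated molecules. This step's barrier reads 6.1 kcal/mol at B3LYP-D3(BJ)/def2-SVP and 10.0 kcal/mol at ωB97M-V/def2-TZVP, a move by +3.9 kcal/mol. For that change the class's median is +3.2 kcal/mol over 49 steps computed alike; eight of ten lie between +1.3 kcal/mol and +4.0 kcal/mol; this step lies inside that span. For a next step of this class computed alike: add the class's median to the barrier at B3LYP-D3(BJ)/def2-SVP and allow for 1.9 kcal/mol: in eight of ten or more of these steps the sum lay that near the barrier at ωB97M-V/def2-TZVP. On this step itself 6.1 kcal/mol with the median added gives 9.3 kcal/mol, 0.7 kcal/mol from the 10.0 kcal/mol at ωB97M-V/def2-TZVP: within that allowance; taken as it is, the barrier at B3LYP-D3(BJ)/def2-SVP misses that at ωB97M-V/def2-TZVP by 3.9 kcal/mol; this step is itself among the 49 steps counted.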